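Question: for the loss of methane from `C[C@@H]1C(=O)N[C@@H]1C`, how far does the computed barrier differ between the levels applied to one set of optimised structures?

Answer. The bonds come from the labelled reaction `C[C@@H]1C(=O)[NH:6][C@@H:8]1[CH3:1]>>C[C@@H]1C(=O)[NH+:6]=[C-:8]1.[CH4:1]`. C1-C8 breaks, C8-H8 breaks, and C1-H8 forms. C1 is the methyl carbon attached to the ring carbon C8, and H8 is the hydrogen on that same carbon. The methyl group therefore leaves with the hydrogen of its own neighbour, and the two fragments are methane, `C`, and the four-membered ring `C[C@H]1[C-:8]=[NH+:6]C1=O`. In the product as drawn, C8 carries a negative formal charge and only two bonds to other ring atoms, while N6 carries a positive formal charge; C8-N6 rises to a double bond. The carbonyl group and the second methyl group keep their bonds as drawn.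

At the saddle point, C1, H8 and C8 form a three-membered ring of reacting atoms, and C8-N6 lies outside that ring.

The saddle point and the minima on both sides were optimised at B3LYP-D3(BJ)/def2-SVP in the gas phase. Each further level is a single point on those structures. What is open is this: how high is the barrier at the level of the optimisation, and by how much does each other level displace it?

On the convention, energies are given in electronic energy at B3LYP-D3(BJ)/def2-SVP in the gas phase, unless something else is named, and a barrier is counted from the minimum at the reactant end of the path.

The shifts come before the barriers, and the levels are taken in the order of their names, beginning with the one that keeps the basis set of the optimisation. In electronic energy in the gas phase, the change from B3LYP-D3(BJ)/def2-SVP to B3LYP/def2-SVP//B3LYP-D3(BJ)/def2-SVP moves the barrier, counted from the minimum at the reactant end of the path, by 0.1 kcal/mol, which counts as about the same. Next comes the second level, with a different basis set. In electronic energy in the gas phase, the change from B3LYP-D3(BJ)/def2-SVP to M06-2X/def2-TZVP//B3LYP-D3(BJ)/def2-SVP raises the barrier, counted from the minimum at the reactant end of the path, by 5.2 kcal/mol. The third level uses that same basis set. In electronic energy in the gas phase, the change from B3LYP-D3(BJ)/def2-SVP to ωB97M-V/def2-TZVP//B3LYP-D3(BJ)/def2-SVP raises the barrier, counted from the minimum at the reactant end of the path, by 4.9 kcal/mol.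

Now the barriers themselves, in the same order of levels. For the breaking of the two bonds at C8 and the closing of the new bond at C1, keeping the structures of the saddle point and of the minima on both sides as B3LYP-D3(BJ)/def2-SVP gave them, the barrier in electronic energy above the minimum at the reactant end of the path in the gas phase is 87.4 kcal/mol at B3LYP-D3(BJ)/def2-SVP, 87.3 kcal/mol at B3LYP/def2-SVP, 92.6 kcal/mol at M06-2X/def2-TZVP and 92.3 kcal/mol at ωB97M-V/def2-TZVP.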